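`C1C[N+:4]([O-:2])=[CH:7]C1.FC(F)C[C:5]#[CH:1]>>FC(F)C[C:5]1=[CH:1][C@@H:7]2CCC[N:4]2[O:2]1`

`C1C[N+:4]([O-:2])=[CH:7]C1.c1coc(C[C:5]#[CH:1])n1>>c1coc(C[C:5]2=[CH:1][C@H:7]3CCC[N:4]3[O:2]2)n1`

Each of the two reactions drawn here, read from left to right, is a 1,3-dipolar cycloaddition of a nitrone to an alkyne.

One change between the two structures: the group on the alkyne's methylene. The difluoromethyl member carries a carbon with two fluorines and one hydrogen there; the oxazol-2-yl member carries an oxazole, a five-membered ring bonded through the carbon between its oxygen and its nitrogen. Everything else is shared. The nitrone is a five-membered ring of four carbons and N4; N4 has a formal plus charge, the exocyclic O2 has a formal minus charge, and C7, bearing one hydrogen, is double-bonded to N4. The alkyne is terminal: C1 carries a hydrogen and C5 carries the methylene. In both members two bonds form, C7-C1 and O2-C5, and none breaks as drawn. C7-N4 drops to a single bond, and C1-C5, a triple bond in the alkyne, is a double bond in the product. The changed group is one atom removed from C5: it stands on neither reacting carbon, but on the methylene next to one. Each product is a fused bicycle: the new five-membered ring O2, N4, C7, C1, C5 shares C7-N4 with the old ring, and the side chain stays on C5.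

Both kinds of energy are asked on one set of geometries, optimised at B3LYP-D3(BJ)/def2-SVP, with the harmonic frequencies from there; the level B3LYP-D3(BJ)/def2-SVP and the gas phase hold for every barrier here; no lower barrier is named where the two lie within 1.0 kcal/mol; for either member a barrier is the height above the separated molecules; a free energy here means 298.15 K and an ideal gas at 1 atm for every molecule; at the saddle point the two molecules move as one: of two molecules' translation and rotation only one molecule's is left, and the free energy counts that loss where the electronic energy does not.

The difluoromethyl member comes to a barrier of 4.0 kcal/mol in electronic energy, the oxazol-2-yl member to one of 4.6 kcal/mol; at 0.6 kcal/mol apart the two are too close to call.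

In free energy, the difluoromethyl member has a barrier of 17.7 kcal/mol and the oxazol-2-yl member one of 18.8 kcal/mol, a gap of 1.1 kcal/mol with the difluoromethyl member as the lower.

Between electronic energy and free energy the two barriers move by +13.7 kcal/mol (the difluoromethyl member) and +14.2 kcal/mol (the oxazol-2-yl member); the oxazol-2-yl member's barrier less the difluoromethyl member's makes a gap of +0.6 kcal/mol before the change and of +1.1 kcal/mol after, a move of 0.5 kcal/mol.

Taking the counted pairs of the class together, 264 pairs of 272 reactions, by size, the median move is 13.4 kcal/mol for a barrier and 0.5 kcal/mol for a gap, and eight gaps of ten move by 0.9 kcal/mol or less; 181 of the pairs have a gap that is called in electronic energy: in free energy the order is kept in 162 of these, turned round in none and too close to call in 19; this pair is one of those counted.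

For a further pair of this class, the gap in free energy is usually found within 0.9 kcal/mol of the gap in electronic energy; a single barrier is another matter: its median move, 13.4 kcal/mol, is at least twice the gap's, 0.5 kcal/mol; these numbers are on the change of the kind of energy alone, not on how true the harmonic treatment is.

This pair's own move of the gap, 0.5 kcal/mol, lies within the 0.9 kcal/mol of eight in ten; and an order that cannot be called in electronic energy is called in free energy: the lower barrier is the difluoromethyl member's.

How often such an estimate holds was counted on some computed cases of the class; for further cases it may hold less often.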